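Here is the step as drawn, with labels on the atoms that take part: `O=[C:3]1[CH:4]=[C:1](Oc2ccccc2)[CH2:9]1>>O=[C:3]=[CH:4][C:1](Oc1ccccc1)=[CH2:9]`. Start with what stands where. The left-hand structure has a four-membered ring. C3 is the carbonyl carbon, and it has two ring neighbours: the methylene carbon C9 and C4, which carries one hydrogen. C4 is double-bonded to C1. C1 carries the phenoxy group and is also joined to C9, which closes the ring. So the phenoxy group stands next to both C4 and C9, and the carbonyl group stands on one end of the bond that goes.

As drawn, from left to right, this step is an electrocyclic ring opening of a cyclobutenone to a vinylketene.

Throughout, by bond order is meant the Wiberg bond order in the IAO basis, by charge the IAO charge, at B3LYP-D3(BJ)/def2-SVP. One bond has to break, C3-C9, and the ring is gone on the right-hand side. There C3 is the middle carbon of a ketene unit, bonded to its oxygen and to C4, while C1 keeps the phenoxy group and ends in a methylene carbon. C3-C4 rises to a double bond, C1-C9 rises to a double bond, and C4-C1 drops to a single bond.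

That leaves several open questions. How stretched is C3-C9 at the saddle point, and how much of it is left there? What do the other three bonds look like at that moment? Does either end of the breaking bond pick up charge?

In the ring, the optimised reactant has C3-C9 measuring 1.57 Å at the reactant end of the path, and the saddle point has C3-C9 measuring 2.14 Å at the transition state. The same structure has C3-C9 with a bond order of 0.41, and C3-C9 stands at 58% of its change in bond order. Along the chain of carbons, the saddle point has C3-C4 with a bond order of 1.37, C1-C9 with a bond order of 1.31 and C4-C1 with a bond order of 1.30.

Now the two ends of the breaking bond. At the carbonyl end the computed values are a charge of 0.38 e on C3 at the reactant end of the path and a charge of 0.41 e on C3 at the transition state. At the methylene end they are a charge of -0.31 e on C9 at the reactant end of the path and a charge of -0.42 e on C9 at the transition state.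

Where between the two structures does this saddle point lie? The transition state is central. Is there any stop along the way? The path runs in one stage.

What remains is the cost of the step and where it ends. For the energies, the level is ωB97M-V/def2-TZVP//B3LYP-D3(BJ)/def2-SVP in the gas phase and the energies are given in free energy (harmonic, 1 M), unless something else is named; a barrier is counted from the minimum at the reactant end of the path. Opening the ring takes a 24.4 kcal/mol barrier above the minimum at the reactant end of the path, in free energy (harmonic, 1 M) at ωB97M-V/def2-TZVP//B3LYP-D3(BJ)/def2-SVP in the gas phase. The step closes with a 1.4 kcal/mol reaction energy between the minima at the two ends of the path, in free energy (harmonic, 1 M) at ωB97M-V/def2-TZVP//B3LYP-D3(BJ)/def2-SVP in the gas phase.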